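For `[H]/N=[C:4](\N)[N:3](O)[C:5](=C)[NH2:2]>>N=[C:4](N)[NH2:2].C=[C:5]=[N:3]O`, with C4-N2 to be made and N3-C4 and C5-N2 to be broken, what barrier does the calculation give, and where does this step stand among its like?

A class here gathers steps in which the same bonds change; in this step a carbon-nitrogen bond forms, two carbon-nitrogen bonds break and a carbon-nitrogen single bond becomes a double bond; its fellow members are steps that start from one molecule, from a public data set, recomputed here. Of a structure only the changing bonds, and which of them have an atom in common, decide on membership; 10 non-hydrogen atoms is the largest member's size.

The reactant, `[H]/N=[C:4](\N)[N:3](O)[C:5](=C)[NH2:2]`, is one open-chain molecule built round N3, which bears a hydroxyl group and single bonds to C4 and C5. C4 is a guanidine-type carbon: besides N3 it carries an imine nitrogen by a double bond and an amino group. C5 carries the amino nitrogen N2 by a single bond and a methylene end by a double bond. N2 and C4 are unbonded in the reactant, with C5 and N3 lying between them. In the step, N2 passes from C5 to C4, N3 parts from C4, and N3-C5 rises to a double bond. At the saddle point the reacting atoms N2, C4, N3 and C5 form a ring of four atoms. The step ends in two molecules. In guanidine, `N=[C:4](N)[NH2:2]`, C4 now bears N2 in the place of N3. In `C=[C:5]=[N:3]O`, C5 bears double bonds to N3 and to the methylene carbon, and N3 bears the hydroxyl group.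

The geometries come from B3LYP-D3(BJ)/def2-SVP; the barriers, electronic energies in the gas phase, count from the minimum at the reactant end of the path. The barrier of this step: 67.8 kcal/mol at M06-2X/def2-TZVP; 66.4 kcal/mol at ωB97M-V/def2-TZVP; the move, -1.4 kcal/mol. The 162 steps of its class computed alike show -1.2 kcal/mol in the median for that change, eight of ten between -1.9 kcal/mol and -0.5 kcal/mol: this step lies inside that span. An estimate for a next step of the class computed alike: its barrier at M06-2X/def2-TZVP and the class's median on top, 0.7 kcal/mol either way, for the barrier at ωB97M-V/def2-TZVP; eight of ten or more of the counted steps bear that out. Taken as it is, this step's barrier at M06-2X/def2-TZVP misses the one at ωB97M-V/def2-TZVP by 1.4 kcal/mol; once the median is added the distance is 0.2 kcal/mol (the sum: 66.6 kcal/mol): within the allowance. The 162 steps counted include this step.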